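Look first at what sits on the reacting atoms in `CC(C)(C)[CH:9]=[N+:4]=[N-:7].C[C:3]#[CH:5]>>CC(C)(C)[C@@H:9]1[N:4]=[N:7][C:3](C)=[CH:5]1`. C9 carries a tert-butyl group and a hydrogen, and it is joined to N4, which leads on to the terminal N7. On the other partner, C3 carries a methyl group and C5 a hydrogen.

The step drawn here, read from left to right, is a 1,3-dipolar cycloaddition of a diazo compound to an alkyne.

Which bonds must change? C9-C5 and N7-C3 form, and the product is a five-membered ring. C9-N4 drops to a single bond, and C5-C3 goes from triple to double.

What would you estimate from the structures alone? The forecaster reasoned that the tert-butyl group on C9 should raise the highest occupied orbital of the diazo compound and help the interaction. It expected that group to cost a little in the transition state as well. The forecaster judged that the methyl group on C3 would leave the alkyne only somewhat reactive. The forecaster thought that alkynes should be harder to distort than alkenes. And the energy of the whole step? The forecaster reasoned that turning pi bonds into two sigma bonds should release a great deal of energy. It expected the substituents to trim that release slightly.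

Now you need a convention: unless something else is named, an energy here is an electronic energy at ωB97M-V/def2-TZVP on geometries from B3LYP-D3(BJ)/def2-SVP in the gas phase and a barrier is counted from the separated molecules. On that footing, the calculation gives a 14.9 kcal/mol barrier at ωB97M-V/def2-TZVP//B3LYP-D3(BJ)/def2-SVP in the gas phase, in electronic energy, above the separated molecules. On the height of this climb, the blind forecast of 19.0 kcal/mol for the barrier in electronic energy above the separated molecules at ωB97M-V/def2-TZVP//B3LYP-D3(BJ)/def2-SVP in the gas phase lies 4.1 kcal/mol over the calculated value.

What happens when you change the kind of energy? Next in line is a 16.1 kcal/mol barrier at ωB97M-V/def2-TZVP//B3LYP-D3(BJ)/def2-SVP in the gas phase, in electronic energy with zero-point energy, above the separated molecules. Enthalpy brings a 15.5 kcal/mol barrier at ωB97M-V/def2-TZVP//B3LYP-D3(BJ)/def2-SVP in the gas phase, in enthalpy, above the separated molecules.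

The free energy of activation is the difference in Gibbs free energy between the saddle point and the separated molecules.

For that quantity you reach a 27.8 kcal/mol barrier at ωB97M-V/def2-TZVP//B3LYP-D3(BJ)/def2-SVP in the gas phase, in free energy (harmonic, 1 atm), above the separated molecules. Treat the low modes differently and you read a 27.9 kcal/mol barrier at ωB97M-V/def2-TZVP//B3LYP-D3(BJ)/def2-SVP in the gas phase, in free energy (low modes after Grimme, 1 atm), above the separated molecules. A change of standard state gives a 25.9 kcal/mol barrier at ωB97M-V/def2-TZVP//B3LYP-D3(BJ)/def2-SVP in the gas phase, in free energy (harmonic, 1 M), above the separated molecules. With both changes you have a 26.0 kcal/mol barrier at ωB97M-V/def2-TZVP//B3LYP-D3(BJ)/def2-SVP in the gas phase, in free energy (low modes after Grimme, 1 M), above the separated molecules.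

Now keep the geometries and change the method. Level after level on the same structures (the saddle point and the minima on both sides, from B3LYP-D3(BJ)/def2-SVP), the barrier in electronic energy above the separated molecules in the gas phase reads 11.4 kcal/mol at B3LYP-D3(BJ)/def2-SVP, 14.8 kcal/mol at M06-2X/6-311+G(d,p), 13.0 kcal/mol at M06-2X/6-31G(d) and 14.9 kcal/mol at ωB97M-V/def2-TZVP. From B3LYP-D3(BJ)/def2-SVP to M06-2X/6-311+G(d,p)//B3LYP-D3(BJ)/def2-SVP the barrier, counted from the separated molecules, rises by 3.4 kcal/mol; both barriers are in electronic energy in the gas phase. Likewise, from B3LYP-D3(BJ)/def2-SVP to M06-2X/6-31G(d)//B3LYP-D3(BJ)/def2-SVP the barrier, counted from the separated molecules, rises by 1.6 kcal/mol; both barriers are in electronic energy in the gas phase.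

Where does the step lead? The step has a -59.2 kcal/mol reaction energy at ωB97M-V/def2-TZVP//B3LYP-D3(BJ)/def2-SVP in the gas phase, in electronic energy, between the separate, relaxed molecules of the two sides. The blind forecast of -40.0 kcal/mol for the reaction energy in electronic energy between the separate, relaxed molecules of the two sides at ωB97M-V/def2-TZVP//B3LYP-D3(BJ)/def2-SVP in the gas phase lies 19.2 kcal/mol over the calculated value. The path has a -55.9 kcal/mol reaction energy at ωB97M-V/def2-TZVP//B3LYP-D3(BJ)/def2-SVP in the gas phase, in electronic energy, between the minima at the two ends of the path. The geometry's own method gives a -52.4 kcal/mol reaction energy at B3LYP-D3(BJ)/def2-SVP in the gas phase, in electronic energy, between the minima at the two ends of the path.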